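`C[C:4]1(C)[N:3]=[N:5][C:2]2(CCCCC2)[S:6]1`

Let us start with what hangs on the ring. C4 carries two methyl groups, C2 is the spiro carbon of a cyclohexane ring, and S6 links the two carbons. N3 is bonded to C4, N5 is bonded to C2, and a double bond joins N3 to N5. The reactant is a five-membered ring. We write the step out on the board: `C[C:4]1(C)[N:3]=[N:5][C:2]2(CCCCC2)[S:6]1>>C[C:4](C)=[S+:6][C-:2]1CCCCC1.[N:3]#[N:5]`.

As drawn, from left to right, this step is a loss of dinitrogen from a 2,5-dihydro-1,3,4-thiadiazole to a reactive thiocarbonyl ylide, which goes on to a thiirane in the Barton-Kellogg olefination.

C4-N3 and N5-C2 break. On the right we see N3 and N5 as dinitrogen, C4 doubly bonded to a positively charged S6, and C2 carrying the negative charge.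

What can we make of these structures with no numbers in hand? One would expect S6 to be the helper. Its lone pair should feed into the emptying orbital on a carbon as the bond to nitrogen stretches. The forecaster reasoned that C4 would take that role because the drawn product would place a double bond there. It expected C4-N3 to change before N5-C2 and the negative charge to stay behind on C2. The forecaster pictured one stage with a single transition state and no intermediate. The forecaster judged that the gain from dinitrogen and the cost of the ylide should put that transition state in a central position. The forecaster guessed the barrier from the gentle warming that such rings should need.

Now we turn to the calculation. The level is B3LYP-D3(BJ)/def2-SVP in the gas phase and the energies are given in electronic energy, unless something else is named; a barrier is counted from the minimum at the reactant end of the path. The bond orders are of Wiberg's kind, in the IAO basis and the charges are IAO charges.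

On the board we now follow C4-N3 and N5-C2: at 1% of the stretch of the path in which the bonds change the electronic energy at B3LYP-D3(BJ)/def2-SVP in the gas phase is 8.6 kcal/mol above the minimum at the reactant end of the path, with C4-N3 at 1.54 Å (bond order 0.92), N5-C2 at 1.55 Å (0.92).

Where does the transition state lie? The transition state lies at 44% of the stretch of the path in which the bonds change.

The blind forecast that the transition state would be central holds: judged by how far the bond changes have come at the transition state, 59% on average (under 40% early, over 60% late), the transition state is central; the per cent of the stretch says where it lies on the way, which is another measure.

And do C4-N3 and N5-C2 change together or one after the other? The blind forecast that C4-N3 would change before N5-C2 along the path does not hold: along the path N5-C2 and C4-N3 change together. C4-N3 is half changed at 38% of the stretch of the path in which the bonds change, and N5-C2 is half changed at 38% of that stretch. At the transition state, N5-C2 and C4-N3 are about equally far along.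

Now the shape of the profile. The blind forecast that the path would run in one stage holds: the path has a single stage.

For the height of the climb, the calculation gives a barrier in electronic energy above the minimum at the reactant end of the path at ωB97M-V/def2-TZVP//B3LYP-D3(BJ)/def2-SVP in the gas phase that comes to 35.1 kcal/mol. Beside it we set a barrier in electronic energy above the minimum at the reactant end of the path at B3LYP-D3(BJ)/def2-SVP in the gas phase that comes to 29.8 kcal/mol. The blind forecast of 27.0 kcal/mol for the barrier in electronic energy above the minimum at the reactant end of the path at B3LYP-D3(BJ)/def2-SVP in the gas phase was 2.8 kcal/mol too low.

Once more we read C4-N3 and N5-C2: at 76% of the stretch of the path in which the bonds change the electronic energy at B3LYP-D3(BJ)/def2-SVP in the gas phase is 24.1 kcal/mol above the minimum at the reactant end of the path, with C4-N3 at 2.45 Å (bond order 0.14), N5-C2 at 2.44 Å (0.14).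

At 76% of that stretch the path is not yet at its end: the energy there lies 9.2 kcal/mol above the minimum at the product end of the path. The step comes to a 14.9 kcal/mol reaction energy in electronic energy between the minima at the two ends of the path at B3LYP-D3(BJ)/def2-SVP in the gas phase.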